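Seeing `[CH2:2]=[N+:8]=[N-:1].CC(=O)OC[C:6]1=[CH:3]CCCC1>>CC(=O)OC[C@@:6]12CCCC[C@@H:3]1[N:1]=[N:8][CH2:2]2`, the forecaster thought first of the alkene carbon that would become quaternary.

As drawn, from left to right, this step is a 1,3-dipolar cycloaddition of a diazo compound to an alkene.

Partner A is `[CH2:2]=[N+:8]=[N-:1]`, which bears N1, C2 and N8, and partner B is `CC(=O)OC[C:6]1=[CH:3]CCCC1`, which bears C3 and C6. In partner B, C6 carries the ester side chain and C3 carries one hydrogen, and both atoms belong to the six-membered ring. In partner A, N1 is the terminal nitrogen and C2 is the methylene end. C2-C6 forms and N1-C3 forms, while C6-C3 and C2-N8 each drop to a single bond. The product carries a five-membered ring fused to the six-membered carbocycle.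

The forecaster judged the electronic bias of this alkene to be weak. It reasoned that the two forming bonds should differ only modestly in length at the saddle point. The forecaster reasoned that C2-C6 should be the longer one because C6 would become the quaternary centre. N1-C3 should be somewhat shorter because the nitrogen would approach the less substituted carbon.

For the energy, both partners would have to distort toward the bent shape of the product. The forecaster judged partner B a poor reaction partner because its extra alkyl substitution and its ring would add to the cost. It reasoned that the ester side chain would be too remote to lower the orbital energy of the alkene. The forecaster inferred a definite figure for the barrier above the complex of the two partners. The forecaster expected a reaction that releases energy. It still pictured substantial bond formation at the saddle point, and it concluded that the transition state would be central.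

The path has a single stage, and its saddle point carries a single imaginary frequency of 467i cm-1. The optimised structure has a C2-C6 distance of 2.22 Å at the transition state. The forecast of 2.30 Å for C2-C6 came out 0.08 Å too long, which counts as a hit. On the nitrogen side, the same structure has an N1-C3 distance of 2.27 Å. The forecast of 2.20 Å for N1-C3 came out 0.07 Å too short, which counts as a hit. The product holds a C2-C6 distance of 1.54 Å at the product end of the path and an N1-C3 distance of 1.49 Å. As for the motion at the saddle point, C2-C6 makes up 63% of the stretching of the two forming bonds in the imaginary mode, and N1-C3 makes up 37% of the stretching of the two forming bonds in the imaginary mode.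

The next question is how far the bonds have come. Charges are IAO charges and bond orders are Wiberg bond orders in the IAO basis, at B3LYP-D3(BJ)/def2-SVP. The bond order of C2-C6 at the transition state, 0.36, and that of N1-C3, 0.32, are about the same. Within the old framework, the saddle point has a C2-N8 bond order of 1.28 at the transition state, a C6-C3 bond order of 1.50 and an N8-N1 bond order of 2.27. C2-C6 has made 37% of its change in bond order, and N1-C3 has made 33% of its change in bond order. The two forming bonds have made 35% of their change in bond order on average, and C2-C6 and N1-C3 are about equally far along at the transition state. The blind forecast that the transition state would be central does not hold: this is an early transition state.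

Turning to energies, unless something else is named, an energy here is an electronic energy at ωB97M-V/def2-TZVP on geometries from B3LYP-D3(BJ)/def2-SVP in the gas phase and a barrier is counted from the complex of the two partners. For the frontier orbitals of the two partners, the gap from the HOMO of partner A to the LUMO of partner B at B3LYP-D3(BJ)/def2-SVP, 6.2 eV, is larger than the gap from the HOMO of partner B to the LUMO of partner A at B3LYP-D3(BJ)/def2-SVP, 5.3 eV. Across the saddle point, partner A has given up 0.05 e of charge at the transition state, and partner B has taken up 0.05 e of charge at the transition state.

The step as a whole carries a -32.3 kcal/mol reaction energy between the minima at the two ends of the path, in electronic energy at ωB97M-V/def2-TZVP//B3LYP-D3(BJ)/def2-SVP in the gas phase.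

The cost of reaching the saddle-point shapes comes next: the electronic distortion energy of partner A at B3LYP-D3(BJ)/def2-SVP in the gas phase, 21.6 kcal/mol, is larger than that of partner B, 10.5 kcal/mol. Against these costs stands an electronic interaction energy of -15.7 kcal/mol between the two distorted partners at the transition state at B3LYP-D3(BJ)/def2-SVP in the gas phase. The 21.6 kcal/mol of electronic energy to distort partner A, the 10.5 kcal/mol of electronic energy to distort partner B and the electronic interaction energy of -15.7 kcal/mol between them add up to the barrier of 16.4 kcal/mol in electronic energy above the separated molecules at B3LYP-D3(BJ)/def2-SVP in the gas phase.

The last figure is a barrier of 24.7 kcal/mol above the complex of the two partners, in electronic energy at ωB97M-V/def2-TZVP//B3LYP-D3(BJ)/def2-SVP in the gas phase. The blind forecast of 19.0 kcal/mol for the barrier in electronic energy above the complex of the two partners at ωB97M-V/def2-TZVP//B3LYP-D3(BJ)/def2-SVP in the gas phase came out 5.7 kcal/mol too low.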